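In `C[N:2]=[N+:5]=[N-:4].CCOC(=O)C[C:7]#[CH:1]>>CCOC(=O)C[c:7]1[n:2](C)[n:5][n:4][cH:1]1` two bonds have to be made, N2-C7 and N4-C1. Nothing in the drawing comes apart: every pair of atoms joined on the left stays joined on the right. Which atom is which? N2 carries the methyl group, N5 is the central nitrogen with the formal plus charge, and N4 is the terminal nitrogen with the formal minus charge. On the other partner, a triple bond joins C7 and C1; C7 carries the methylene chain to the ester group, and C1 carries the hydrogen. The product as drawn has a five-membered ring that runs C7, N2, N5, N4, C1, so the nitrogen with the methyl group and the carbon with the chain are direct neighbours.

As drawn, from left to right, this step is a 1,3-dipolar cycloaddition of an azide to an alkyne.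

What does the drawing leave open? How high is the saddle point between these two sides? What is the reaction energy? And how far do these numbers differ from one level to another? Any answer has to name its level. The saddle point and the minima on both sides were optimised at B3LYP-D3(BJ)/def2-SVP, and every other level below is a single point on those geometries.

Unless something else is named, barriers are counted from the separated molecules and given in electronic energy, in the gas phase, at B3LYP-D3(BJ)/def2-SVP. The optimisation's own level has to be heard out to begin with. The calculation finds a 10.7 kcal/mol barrier above the separated molecules, in electronic energy at B3LYP-D3(BJ)/def2-SVP in the gas phase. For the far end of the path, it has a -78.0 kcal/mol reaction energy between the separate, relaxed molecules of the two sides, in electronic energy at B3LYP-D3(BJ)/def2-SVP in the gas phase.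

Is that barrier a number to trust without asking a second level? The next single point yields a 14.9 kcal/mol barrier above the separated molecules, in electronic energy at M06-2X/6-31G(d)//B3LYP-D3(BJ)/def2-SVP in the gas phase. From B3LYP-D3(BJ)/def2-SVP to M06-2X/6-31G(d)//B3LYP-D3(BJ)/def2-SVP the barrier, counted from the separated molecules, rises by 4.2 kcal/mol; both barriers are in electronic energy in the gas phase. The reaction energy needs the same check, and here it comes out as a -82.7 kcal/mol reaction energy between the separate, relaxed molecules of the two sides, in electronic energy at M06-2X/6-31G(d)//B3LYP-D3(BJ)/def2-SVP in the gas phase.

What does a third level say? The remaining single point yields a 19.6 kcal/mol barrier above the separated molecules, in electronic energy at ωB97X-D/def2-TZVP//B3LYP-D3(BJ)/def2-SVP in the gas phase. From B3LYP-D3(BJ)/def2-SVP to ωB97X-D/def2-TZVP//B3LYP-D3(BJ)/def2-SVP the barrier, counted from the separated molecules, rises by 8.9 kcal/mol; both barriers are in electronic energy in the gas phase. The same question put to the two ends of the path brings a -76.5 kcal/mol reaction energy between the separate, relaxed molecules of the two sides, in electronic energy at ωB97X-D/def2-TZVP//B3LYP-D3(BJ)/def2-SVP in the gas phase.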